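`C/[N:7]=[CH:2]/N.N/[CH:9]=[CH:1]/O`

The bonds C2-C9 and N7-C1 have to be made and the double bonds C1-C9 and C2-N7 have to become single bonds in `C/[N:7]=[CH:2]/N.N/[CH:9]=[CH:1]/O>>C[N:7]1[CH:2](N)[CH:9](N)[CH:1]1O`: how high is the barrier of this step? The class of this step gathers steps that start from two molecules, drawn from a public data set and recomputed at one level, in each of which, as here, a carbon-carbon bond forms, a carbon-nitrogen bond forms, a carbon-carbon double bond becomes a single bond and a carbon-nitrogen double bond becomes a single bond. The class takes in which changing bonds share an atom and leaves out all else in a structure; in size the members go up to 10 non-hydrogen atoms. The first molecule, `C/[N:7]=[CH:2]/N`, is an open chain: N7 carries the methyl group and is double-bonded to C2, and C2 carries one hydrogen and an amino group. The second molecule, `N/[CH:9]=[CH:1]/O`, has the double bond C1-C9: C9 carries one hydrogen and an amino group, and C1 carries one hydrogen and a hydroxyl group. The two molecules meet double bond to double bond. The link C2-C9 joins the two carbons that carry amino groups, and the link N7-C1 joins the nitrogen that carries the methyl group to the carbon that carries the hydroxyl group. The reacting atoms form a ring of four atoms at the saddle point. In the product, `C[N:7]1[CH:2](N)[CH:9](N)[CH:1]1O`, a four-membered ring of one nitrogen and three carbons is new, all its bonds single: N7 now bears three carbons, C2 bears N7, C9 and its amino group, C9 bears C2, C1 and its amino group, and C1 bears N7, C9 and its hydroxyl group. In this class two molecules meet at the saddle point; its barriers here are measured from the separated molecules, at B3LYP-D3(BJ)/def2-SVP, on that level's own geometries and harmonic frequencies, each gas ideal at 1 atm, 298.15 K. From electronic to Gibbs free energy a barrier adds three changes: zero-point energy, thermal enthalpy, and entropy times minus the temperature. For this step the calculation gives 54.3 kcal/mol in electronic energy and 67.1 kcal/mol in free energy: its correction is +12.8 kcal/mol. At the saddle point the two partners travel and tumble as one body; the free motion that is lost shows in the entropy term, +13.0 kcal/mol by itself. In the 82 steps counted for this class the median correction is +13.4 kcal/mol, four in five from +12.1 kcal/mol to +14.4 kcal/mol; this step's correction lies inside that range. Adding 13.4 kcal/mol to the electronic barrier of each of these steps gave the one in free energy to within 1.3 kcal/mol in at least four cases in five: the margin to keep. 54.3 kcal/mol plus 13.4 kcal/mol makes 67.7 kcal/mol; computed: 67.1 kcal/mol; the gap, 0.6 kcal/mol, lies inside the margin.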